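Which bonds have to be made and broken, and between which labelled atoms, in `COC(=O)[C:6]1=[C:10](C(=O)C(F)(F)F)[O:1][C:4](=[O:3])[C:5]1=[O:7]>>COC(=O)[C:6]([C:10](C(=O)C(F)(F)F)=[O:1])=[C:5]=[O:7].[C-:4]#[O+:3]`? As drawn, from left to right, this step is a loss of carbon monoxide from a furan-2,3-dione to an alpha-oxoketene.

What does the reactant hold? The reactant `COC(=O)[C:6]1=[C:10](C(=O)C(F)(F)F)[O:1][C:4](=[O:3])[C:5]1=[O:7]` is a five-membered ring of O1, C4, C5, C6 and C10, with one oxygen and four carbons in it. C4 and C5 are neighbouring carbonyl carbons, with O3 on C4 and O7 on C5. O1 joins C4 to C10, and the ring's carbon-carbon double bond lies between C6 and C10.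

Which groups stand on the ring? C6 bears the methyl ester group. C10 bears the trifluoroacetyl group, joined through its carbonyl carbon.

Which bonds are lost? Two bonds break, O1-C4 and C4-C5, and no new bond forms between atoms that are apart in the reactant. These two breaks open the ring and free C4, which departs with O3 as the second product, `[C-:4]#[O+:3]`. C4-O3 rises to a triple bond.

What becomes of the open chain? O1-C10 rises to a double bond. C6-C10 drops to a single bond. C5-C6 rises to a double bond. In the product `COC(=O)[C:6](=[C:5]=[O:7])[C:10](=[O:1])C(=O)C(F)(F)F`, C6 carries the ester group, the ketene end made of C5 and O7, and C10, now a ketone carbon joined to the trifluoroacetyl carbonyl.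

The level is B3LYP-D3(BJ)/def2-SVP throughout, and the kind of energy is electronic; nothing was optimised in a solvent model: the gas-phase geometries are kept, and the energy in such a model is computed on them as they are; each barrier stands above the reactant at its lowest located minimum. This step's barrier is 19.6 kcal/mol in the gas phase and 20.6 kcal/mol in a conductor-like polarizable continuum model of toluene, a shift of +1.0 kcal/mol with the change of medium. Across the 368 steps counted in this class, this change of medium moves the barrier by +1.7 kcal/mol in the median; +0.9 kcal/mol to +2.0 kcal/mol covers eight of ten steps; this step, itself counted, lies within that span. When a further step of the class is taken up, to get the barrier in the conductor-like model of toluene, add 1.7 kcal/mol to the one in the gas phase, the margin being 0.8 kcal/mol (so far does the span reach from its median); the margin tells how well the one medium's barrier can stand in for the other's, nothing on the continuum model's accuracy. This step's barrier by the rule is 19.6 kcal/mol plus 1.7 kcal/mol, which is 21.3 kcal/mol; the barrier computed in the conductor-like model of toluene is 20.6 kcal/mol, so that 0.7 kcal/mol lies between the two, inside the margin; the barrier in the gas phase, left as it is, lies 1.0 kcal/mol from the value computed in the conductor-like model of toluene.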